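Bonds to make and break, read off `[BH3-:6][NH3+:1].C[C:2](CCC#N)=[O:3]>>[BH2:6][NH2:1].C[C@@H:2](CCC#N)[OH:3]`: H1-O3 and H6-C2 form, H1-N1 and B6-H6 break. The step drawn here, read from left to right, is a transfer of two hydrogens from an amine borane to a carbonyl group.

Left partner, `[BH3-:6][NH3+:1]`, is ammonia borane: boron B6 and nitrogen N1 joined by a single bond, three hydrogens on each, a formal minus on boron and a formal plus on nitrogen. H1 is one of the three hydrogens on N1, and H6 is one of the three on B6. The remaining two hydrogens on each of these atoms stay where they are drawn. Right partner, `C[C:2](=[O:3])CCC#N`, is an open-chain ketone. Its carbonyl carbon C2 is double-bonded to O3 and carries a methyl group on one side. On the other side sits a chain of two methylene groups ending in a cyano group. The cyano group and the methylene groups appear in none of the listed bond changes, and neither reactant contains a ring. As drawn, C2 and O3 carry no hydrogen in the ketone. The mapping to keep straight: H6 travels from boron to carbon, and H1 travels from nitrogen to oxygen, all in the same step. New in the alcohol, `C[C@H:2]([OH:3])CCC#N`: C2 bears the former H6 and is drawn as a stereocentre with one configuration, O3 bears the former H1, and C2-O3 drops to a single bond. In the boron-nitrogen product, `[BH2:6][NH2:1]`, B6 and N1 each bear two hydrogens, remain attached to each other and are drawn with no formal charges.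

Electronic energies in the gas phase, barriers from the complex of the two partners; both levels on geometries from B3LYP-D3(BJ)/def2-SVP. From the separated molecules this step's barrier at B3LYP-D3(BJ)/def2-SVP reads -3.8 kcal/mol: the minus sign means that the saddle point lies below them; they first bind to a complex 16.9 kcal/mol below them, and from that complex the barriers here are counted. Keep basis-set superposition in mind: with a double-zeta basis, partners that sit close use each other's basis functions, so the complex and the saddle point both come out a few kcal/mol too low relative to the separated molecules. From B3LYP-D3(BJ)/def2-SVP to B3LYP-D3(BJ)/def2-TZVP this step's barrier goes from 13.1 kcal/mol to 14.5 kcal/mol: by +1.4 kcal/mol. In its class, 155 steps computed alike, the same change comes to +1.4 kcal/mol in the median and to between +0.7 kcal/mol and +1.9 kcal/mol in eight of ten: this step lies inside that span. In eight of ten or more of these steps the class's median, added to the barrier at B3LYP-D3(BJ)/def2-SVP, gave the barrier at B3LYP-D3(BJ)/def2-TZVP to within 0.7 kcal/mol: on a next step of the class computed alike allow for that much. On this step itself 13.1 kcal/mol with the median added gives 14.5 kcal/mol, 0.0 kcal/mol from the 14.5 kcal/mol at B3LYP-D3(BJ)/def2-TZVP: within that allowance; with nothing added the two barriers lie 1.4 kcal/mol apart; this step is one of the 155 steps counted.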